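Start with what sits where on the drawing. The ring `C[Si](C)(C)[c:2]1[cH:4][cH:7]o[cH:5]1` carries a trimethylsilyl group on C2, and the aldehyde `[O:3]=[CH:9]C(F)F` carries a difluoromethyl group on C9. With atom labels, the reaction is `C[Si](C)(C)[c:2]1[cH:4][cH:7]o[cH:5]1.FC(F)[CH:9]=[O:3]>>C[Si](C)(C)[C:2]1=[CH:4][C@H:7]2O[C@@H:5]1[C@H:9](C(F)F)[O:3]2`. C5 and C7 are the two ring carbons bonded to the ring oxygen. C5-C9 forms and C7-O3 forms, C2-C4 rises to a double bond, and C9-O3 drops to a single bond. The other member, `CO[c:2]1[cH:4][cH:7]o[cH:5]1`, has a methoxy group on C2 in place of the silyl group, and the two reactions differ in nothing else. The change sits next to a reacting atom: C2 is bonded to C5, and C5 takes on the new carbon-carbon bond.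

The forecaster reasoned that the barrier would depend on how nucleophilic C5 is. It argued that a methoxy group on C2 would place lone-pair density on C5. It thought the trimethylsilyl group would do little for C2 and would get in the way of the aldehyde. The forecaster expected the methoxy member to have the lower barrier by a clear margin.

Energies are given in electronic energy at ωB97M-V/def2-TZVP//B3LYP-D3(BJ)/def2-SVP in the gas phase and a barrier is counted from the separated molecules, unless something else is named. For the ranking of the two members, the blind forecast that the methoxy member would have the lower barrier holds: the barrier in electronic energy above the separated molecules at ωB97M-V/def2-TZVP//B3LYP-D3(BJ)/def2-SVP in the gas phase for the trimethylsilyl member, 16.7 kcal/mol, is higher than that for the methoxy member, 11.8 kcal/mol. The blind forecast of 4.0 kcal/mol for the gap by which the methoxy member would lie below the other, both barriers taken in electronic energy above the separated molecules at ωB97M-V/def2-TZVP//B3LYP-D3(BJ)/def2-SVP in the gas phase, came out 0.9 kcal/mol too small, which counts as a hit. With the one change made on C2, the barrier in electronic energy above the separated molecules at ωB97M-V/def2-TZVP//B3LYP-D3(BJ)/def2-SVP in the gas phase of the trimethylsilyl member lies 4.9 kcal/mol above that of the methoxy member.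

Now to the transition state of each member. Charges are IAO charges and bond orders are Wiberg bond orders in the IAO basis, at B3LYP-D3(BJ)/def2-SVP. The group on C2 stands beside C5, and the bond to ask about is C5-C9. At the transition state of the methoxy member, C5-C9 is further along than C7-O3, and at the transition state of the trimethylsilyl member, C5-C9 is further along than C7-O3. On how evenly the two new bonds come along, the synchronicity at the transition state of the methoxy member, 0.67, is smaller than that at the transition state of the trimethylsilyl member, 0.74. The two members are about the same in the mean share of their change in bond order that the two forming bonds have made, the charge on C7 and the charge on C9, all at the transition state. The transition state is central in both members.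

The carbon beside the group comes next, with the charge on C5 at the transition state of the methoxy member, 0.01 e, is more negative than that at the transition state of the trimethylsilyl member, 0.04 e. The aldehyde oxygen has its own contrast: the charge on O3 at the transition state of the methoxy member, -0.53 e, is more negative than that at the transition state of the trimethylsilyl member, -0.49 e.

The step ends at the product `C[Si](C)(C)C1=C[C@H]2O[C@@H]1[C@H](C(F)F)O2` and its methoxy counterpart `COC1=C[C@@H]2O[C@H]1[C@@H](C(F)F)O2`, and here the reaction energy in electronic energy between the separate, relaxed molecules of the two sides at ωB97M-V/def2-TZVP//B3LYP-D3(BJ)/def2-SVP in the gas phase for the trimethylsilyl member, -6.5 kcal/mol, is higher than that for the methoxy member, -11.4 kcal/mol. Last comes a second pair of barriers, where the barrier in electronic energy above the separated molecules at B3LYP-D3(BJ)/def2-SVP in the gas phase for the trimethylsilyl member, 13.8 kcal/mol, is higher than that for the methoxy member, 9.4 kcal/mol.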